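In `CC(=O)[N-:9][N+:5](C)=[CH2:4].CCC[CH:1]=[CH2:8]>>CCC[C@H:1]1[CH2:4][N:5](C)[N:9](C(C)=O)[CH2:8]1`, an acetyl group sits on N9, which carries the formal negative charge, and a methyl group sits on N5, which carries the formal positive charge. C4 is a methylene end, joined to N5 by a double bond. In the partner, C1 bears a propyl group and one hydrogen, C8 is a terminal methylene end, and a double bond joins the two. As drawn, from left to right, this step is a 1,3-dipolar cycloaddition of an azomethine imine to an alkene. The azomethine imine offers C4 and N9 as its two ends, with N5 between them; the alkene offers C1 and C8. C4 bonds to C1, the propyl-bearing carbon, and N9 bonds to C8, the terminal carbon. In the same step, C4-N5 drops to a single bond and C1-C8 drops to a single bond. The new bonds C4-C1 and N9-C8 close a five-membered ring, `CCC[C@H:1]1[CH2:4][N:5](C)[N:9](C(C)=O)[CH2:8]1`, which is neutral and has C1 as a stereocentre bearing the propyl group. Gas phase, electronic energies, barriers from the separated molecules; the geometries come from B3LYP-D3(BJ)/def2-SVP. Between B3LYP/def2-SVP and B3LYP-D3(BJ)/def2-SVP this step's barrier moves by -7.9 kcal/mol: from 15.2 kcal/mol to 7.3 kcal/mol. That move has a median of -9.6 kcal/mol in its class (339 steps computed alike) and runs from -10.8 kcal/mol to -8.3 kcal/mol in eight of ten: this step lies over the upper end of that span. Take the barrier at B3LYP/def2-SVP of a next step computed alike and add the median of its class; the barrier at B3LYP-D3(BJ)/def2-SVP should lie within 1.3 kcal/mol of that: among the steps counted the allowance covered eight of ten or more. By themselves this step's two barriers differ by 7.9 kcal/mol; the sum comes to 5.6 kcal/mol with the median, 1.7 kcal/mol away: outside the allowance. This step belongs to the 339 steps counted.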